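`C[CH:4](N)[NH:3][CH:9]=O`

On C4 of the reaction `C[CH:4](N)[NH:3][CH:9]=O>>[H]/[N:3]=[C:4](/C)N.O=[CH2:9]` sit a methyl group, an amino group and H4, and next to it stands N3, which carries one hydrogen and the formyl carbon C9. Sorted by what happens to the bonds, this step stands with steps that start from one molecule, from two public data sets, recomputed at one level, in which likewise a carbon-hydrogen bond forms, a carbon-hydrogen bond breaks, a carbon-nitrogen bond breaks and a carbon-nitrogen single bond becomes a double bond. The class takes in which changing bonds share an atom and leaves out all else in a structure; in size the members go up to 10 non-hydrogen atoms.

The reactant `C[CH:4](N)[NH:3][CH:9]=O` is a formamide. C9 is the formyl carbon, double-bonded to oxygen and bearing one hydrogen of its own. N3 links this formyl group to C4, a saturated carbon with four single bonds, so the reactant holds two nitrogens of different kinds: the amide nitrogen N3 and the amino nitrogen on C4, which carries no label. C4 bears four different substituents, and the drawing assigns it no configuration.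

H4 stands on C4 in the reactant and on C9 in the product: C9-H4 forms and C4-H4 breaks. N3-C9 breaks as well, which severs the formyl group from nitrogen, and C4-N3 rises to a double bond. At the saddle point the reacting atoms C4, N3, C9 and H4 form a ring of four atoms, and each changing bond is one side of it. The step splits one molecule into two: the amidine `[H]/[N:3]=[C:4](/C)N`, whose C4 bears no hydrogen and whose N3 bears one, and formaldehyde `[CH2:9]=O`, whose C9 bears the former H4 beside its original hydrogen.

B3LYP-D3(BJ)/def2-SVP for energies, geometries and harmonic frequencies alike, an ideal gas at 298.15 K and 1 atm; in this class one molecule passes through the saddle point, and barriers count from the minimum at the reactant end of the path. Three terms lead from the electronic barrier to the free energy of activation: zero-point energy, thermal enthalpy, and minus the temperature times the entropy, each as a change. -2.2 kcal/mol: that is the correction of this step, whose barrier is 64.3 kcal/mol in electronic energy and 62.1 kcal/mol in free energy. In the 83 steps counted for this class the median correction is -3.5 kcal/mol, four in five from -5.1 kcal/mol to -2.4 kcal/mol; this step's correction lies over that range. A margin of 1.6 kcal/mol around the electronic barrier less 3.5 kcal/mol took in at least four in five of these steps: keep it for a further step. 64.3 kcal/mol less 3.5 kcal/mol leaves 60.8 kcal/mol; computed: 62.1 kcal/mol; the gap, 1.3 kcal/mol, lies inside the margin; the margin is the longer of that range's two sides from the median, so a step beyond the end nearer the median can still lie inside it.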